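Student: I have a step in which four bonds change around two neighbouring carbons: what happens in it, and how high is its barrier?

Tutor: Start from the drawing, `C[O:2][C@@H:8](N)[CH2:9][OH:1]>>C[O:2][CH2:9][C@@H:8](N)[OH:1]`. The reactant has two neighbouring carbons at its centre, C8 and C9, and these are the reacting carbons. C8 bears one hydrogen, an amino group and O2, and O2 carries a methyl group, giving a methoxy group on C8. C9 is a methylene carbon with two hydrogens, and it bears O1, the oxygen of a hydroxyl group. No atom in the drawing carries a formal charge, on either side of the arrow. C8 is the stereocentre of the reactant as drawn. The steps classed with this one are steps that start from one molecule, taken from two public data sets and computed anew; they share one pattern of bonds with it: two carbon-oxygen bonds form and two carbon-oxygen bonds break. In the steps of one class the same bonds change and the same ones share an atom; the members have at most 9 non-hydrogen atoms. Here the four bonds can be named by their atoms. C8-O2 breaks, and C9-O1 breaks. C8-O1 forms, and C9-O2 forms. At the saddle point the reacting atoms C8, O1, C9 and O2 form a ring of four atoms. The product is an isomer of the reactant: its methoxy group now stands on C9, a methylene carbon, and its hydroxyl group stands on C8, which now bears that hydroxyl group, the amino group and one hydrogen. Both barriers count from the minimum at the reactant end of the path, at B3LYP-D3(BJ)/def2-SVP, with geometries and harmonic frequencies of that level, as an ideal gas at 298.15 K and 1 atm; in this class one molecule passes through the saddle point. To reach a free energy of activation the electronic barrier is corrected for zero-point energy, for thermal enthalpy and, through minus the temperature times its change, for entropy. The electronic barrier of this step, 79.5 kcal/mol, becomes 74.6 kcal/mol in free energy: the correction amounts to -4.9 kcal/mol. By itself the entropy term is -1.2 kcal/mol: on one molecule's way to the saddle point, translation and nearly all rotation stay as they were. 127 steps counted for the class: a median correction of -3.5 kcal/mol, four in five between -4.9 kcal/mol and -2.6 kcal/mol; this step's correction lies at the lower end of that range. A margin of 1.4 kcal/mol around the electronic barrier less 3.5 kcal/mol took in at least four in five of these steps: keep it for a further step. For this step the median correction gives 76.0 kcal/mol, the computed barrier 74.6 kcal/mol: a gap of 1.4 kcal/mol, inside the margin.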